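In `C=N[C:6](=O)[CH2:4][CH2:9]N>>N[CH:9]=[CH2:4].C=N[CH:6]=O`, C6-H9 forms. C9-H9 and C4-C6 break. A carbon-hydrogen bond forms, a carbon-carbon bond breaks, a carbon-hydrogen bond breaks and a carbon-carbon single bond becomes a double bond: this pattern the step shares with the other members of its class, steps that start from one molecule, all from two public data sets, all recomputed alike. The sorting looks at the changing bonds and at which of them share an atom, at nothing beyond in the molecule; the members hold up to 10 non-hydrogen atoms.

The reactant `C=N[C:6](=O)[CH2:4][CH2:9]N` is one open chain and carries no formal charge. Its carbonyl carbon C6 bears the doubly bonded oxygen, the nitrogen of a methylene imine and the methylene carbon C4, which has two hydrogens. C4 is bonded to C9, likewise a methylene carbon, which carries a primary amino group and two hydrogens, one of them H9. H9 passes from C9 to C6, and C6 parts from C4 in the same step. These four atoms, C4, C6, C9 and H9, are the reacting atoms, and at the saddle point they form a ring of four atoms. The chain ends up as two neutral molecules. In `[CH2:4]=[CH:9]N`, C4-C9 is a new double bond, with the amino group on C9 and two hydrogens on C4. In `C=N[CH:6]=O`, C6 bears the former H9 where C4 stood, a formyl group on the imine nitrogen.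

Counted from the minimum at the reactant end of the path: electronic energies, gas phase, geometries from B3LYP-D3(BJ)/def2-SVP throughout. The barrier of this step: 60.6 kcal/mol at B3LYP-D3(BJ)/def2-SVP; 64.5 kcal/mol at ωB97M-V/def2-TZVP; the move, +3.9 kcal/mol. Among the 309 steps of its class computed alike the median move is +2.7 kcal/mol; between +0.1 kcal/mol and +5.4 kcal/mol lie eight of ten: this step lies inside that span. For a next step computed alike expect the barrier at ωB97M-V/def2-TZVP within 2.7 kcal/mol of its barrier at B3LYP-D3(BJ)/def2-SVP plus the class's median: of the steps counted, eight of ten or more bear that out. This step's own barriers, 60.6 kcal/mol at B3LYP-D3(BJ)/def2-SVP and 64.5 kcal/mol at ωB97M-V/def2-TZVP, differ by 3.9 kcal/mol; adding the median gives 63.3 kcal/mol and leaves 1.2 kcal/mol: within the allowance. This step is itself among the 309 steps counted.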